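`COc1cccc([C@:1]2(C(F)(F)F)[CH2:8][C:3](=O)[O:2]2)c1`

Which bonds have to be made and broken among C1, O2, C3 and C8? Read them off the drawing: `COc1cccc([C@:1]2(C(F)(F)F)[CH2:8][C:3](=O)[O:2]2)c1>>COc1cccc([C:1](C(F)(F)F)=[CH2:8])c1.O=[C:3]=[O:2]`. The step drawn here, read from left to right, is a loss of carbon dioxide from a beta-lactone ([2+2] cycloreversion to an alkene). Take the left side and ask what the molecule is. You see a four-membered ring of C1, O2, C3 and C8: C1 is bonded to O2 and to C8, and C3 links O2 and C8. C3 also carries a carbonyl oxygen outside the ring. What sits on C1? A trifluoromethyl group and a phenyl ring with a methoxy group meta to C1, and C1 is a stereocentre as drawn. C8 is a methylene carbon with two hydrogens. Now look at the right side, where you find two separate neutral molecules. One is an alkene, with C1 and C8 as its two double-bonded carbons: C8 is its methylene end, and C1 bears the trifluoromethyl group and the methoxyphenyl ring and is a stereocentre no longer. The other is carbon dioxide, in which C3 holds O2 and the former carbonyl oxygen by two double bonds. Which bonds are gone? C8-C3 breaks, and C1-O2 breaks. Which pairs of atoms are newly joined? None: each pair bonded on the right is already bonded on the left. What is new on the right is bond order. C8-C1 rises to a double bond, and O2-C3 rises to a double bond. Both levels are run on one set of geometries, from B3LYP-D3(BJ)/def2-SVP; each reaction energy is taken between the separate, relaxed molecules of the two sides; the energies are electronic, in the gas phase. For this step the calculation gives a reaction energy of -9.7 kcal/mol at B3LYP-D3(BJ)/def2-SVP and of -8.6 kcal/mol at ωB97M-V/def2-TZVP: a shift of +1.1 kcal/mol. Over 172 counted steps of this class, the median shift is +1.2 kcal/mol and eight of ten fall between +0.3 kcal/mol and +1.7 kcal/mol; this step is among those counted and lies inside that span. On a further step of the class, the class's rule gives that step's reaction energy at ωB97M-V/def2-TZVP as the one at B3LYP-D3(BJ)/def2-SVP plus 1.2 kcal/mol, give or take 0.9 kcal/mol (how far that span reaches from its median); the margin tells how well the one level can stand in for the other in this class, not how accurate either is; a margin of more than half the median (0.9 kcal/mol on 1.2 kcal/mol) leaves the sign of the shift settled in eight cases of ten and its size open between +0.3 kcal/mol and +1.7 kcal/mol: what carries over is which way, not how far. On this step: -9.7 kcal/mol plus 1.2 kcal/mol gives -8.5 kcal/mol; the value computed at ωB97M-V/def2-TZVP is -8.6 kcal/mol, a gap of 0.1 kcal/mol, inside the margin; taken over unchanged, the value at B3LYP-D3(BJ)/def2-SVP would lie 1.1 kcal/mol from the one at ωB97M-V/def2-TZVP.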